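Two bonds have to change in `C[N@H+:7]([O-:4])[CH2:8]O>>C[NH:7][O:4][CH2:8]O`: C8-O4 forms and C8-N7 breaks. Sorted by what happens to the bonds, this step stands with steps that start from one molecule, from a public data set, recomputed alike, in which likewise a carbon-oxygen bond forms and a carbon-nitrogen bond breaks. Membership goes by the changing bonds and by which of them share an atom, not by what else the molecule bears; the largest member has 10 non-hydrogen atoms.

What are you looking at on the left? It is one small amine oxide, neutral overall, with two formal charges inside it. Start at N7, the centre of the molecule. You count four groups on it: a methyl group, a hydrogen, the oxygen O4 and the methylene carbon C8. Those four groups are all different, and the drawing gives N7 a defined configuration. N7 also carries the formal positive charge. What about O4? It is bonded to N7 alone and carries the formal negative charge. And C8? It bears two hydrogens and a hydroxyl group, and its fourth bond goes to N7. Notice that C8 and O4 are both attached to N7, with no bond between them on the left. Now read the right-hand side. What is new there? C8 is bonded to O4, in the place of its bond to N7. O4 now bears two bonds and no charge, and N7 bears three groups and no charge.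

Counted from the minimum at the reactant end of the path: electronic energies, gas phase, geometries from B3LYP-D3(BJ)/def2-SVP throughout. From M06-2X/def2-TZVP to ωB97M-V/def2-TZVP this step's barrier goes from 61.1 kcal/mol to 58.4 kcal/mol: by -2.7 kcal/mol. That move has a median of -2.1 kcal/mol in its class (145 steps computed alike) and runs from -3.2 kcal/mol to +0.1 kcal/mol in eight of ten: this step lies inside that span. The allowance, 2.2 kcal/mol, is larger than the class's median move, -2.1 kcal/mol: on a next step of this class computed alike expect the barrier at ωB97M-V/def2-TZVP within 2.2 kcal/mol of the barrier at M06-2X/def2-TZVP with the median added, as in eight of ten or more of these steps; on a single step the median may bring the sum nearer or take it further off. Left as it stands, this step's 61.1 kcal/mol at M06-2X/def2-TZVP lies 2.7 kcal/mol from its barrier at ωB97M-V/def2-TZVP; adding the median gives 59.0 kcal/mol and leaves 0.6 kcal/mol: within the allowance. The 145 steps counted include this step.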